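Student: In this step, `C[C:1]1=[CH:8][CH2:9][CH:6]=[C:5](c2cccc(C#N)c2)[CH2:4]1>>C[c:1]1[cH:8][cH:9][cH:6][c:5](-c2cccc(C#N)c2)[cH:4]1.[H][H]`, which bonds change, and how high is the barrier?

Tutor: Take the groups on the ring of the reactant, `C[C:1]1=[CH:8][CH2:9][CH:6]=[C:5](c2cccc(C#N)c2)[CH2:4]1`, one at a time. It is a six-membered carbon ring with a methyl group on C1 and, on C5, a phenyl ring that carries a cyano group meta to the link. C4 is a methylene carbon between those two substituted carbons, and it bears H4. Across the ring stands the second methylene carbon, C9, which bears H9 and has C8 and C6 as neighbours, each with one hydrogen. The two double bonds of the ring are C8-C1 and C5-C6.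

As drawn, from left to right, this step is a loss of dihydrogen from a cyclohexa-1,4-diene to an arene.

The hydrogens that leave are H9 on C9 and H4 on C4, one from each methylene carbon, and each of those carbons keeps its other hydrogen. H9-C9 breaks and C4-H4 breaks, and H9-H4 forms, the one new bond, which gives `[H][H]`. Around the ring, the four bonds at the two methylene carbons, C9-C8, C9-C6, C1-C4 and C4-C5, all single as drawn in the reactant, gain double-bond character. C8-C1 and C5-C6, double as drawn, drop below double-bond order. No bond of the methyl group or the cyano group changes, and the link from C5 to the phenyl ring stays as drawn. The product, `C[c:1]1[cH:8][cH:9][cH:6][c:5](-c2cccc(C#N)c2)[cH:4]1`, has a new benzene ring in place of the diene ring, and in it C9 and C4 each bear a single hydrogen.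

Barriers from the reactant at its lowest located minimum, in electronic energy, in the gas phase, on geometries optimised at B3LYP-D3(BJ)/def2-SVP. 48.8 kcal/mol at B3LYP/def2-SVP, 46.5 kcal/mol at B3LYP-D3(BJ)/def2-SVP: this step's barrier moves by -2.3 kcal/mol between the two. That move has a median of -2.3 kcal/mol in its class (73 steps computed alike) and runs from -2.5 kcal/mol to -1.8 kcal/mol in eight of ten: this step lies inside that span. A next step of this class computed alike: its barrier at B3LYP/def2-SVP plus the class's median, give or take 0.5 kcal/mol, is what to expect at B3LYP-D3(BJ)/def2-SVP: it held in eight of ten or more of these steps. For this step too the sum came within the allowance: 46.5 kcal/mol, 0.0 kcal/mol from its barrier at B3LYP-D3(BJ)/def2-SVP.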